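Notes on this step, starting from the drawing: `C[c:5]1[cH:3][cH:4]c(=O)o[cH:2]1.CN(C)C(=O)[C:1]#[CH:7]>>CN(C)C(=O)[C:1]1=[CH:7][C@H:2]2OC(=O)[C@@H:4]1[CH:3]=[C:5]2C`. The ring partner is a six-membered lactone: the ring oxygen, the carbonyl carbon and four more ring carbons, C2, C3, C4 and C5. C2 is bonded to the ring oxygen and carries one hydrogen. C4 is bonded to the carbonyl carbon and also carries one hydrogen. C5 stands next to C2 and carries the methyl group, and C3, with its one hydrogen, links C4 to C5. Written with localised bonds, the ring has double bonds at C4-C3 and C5-C2, with a single bond at C3-C5 between them, so C2 and C4 are the two ends of that four-carbon run. The other partner is a terminal alkyne. C7 is the end carbon with its hydrogen, and C1 carries the dimethylamide group.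

Now the right-hand side. Two bonds form, C4-C1 and C2-C7, so the amide-bearing carbon ends up bonded to the carbon beside the lactone carbonyl, and C7 to the carbon beside the ring oxygen. That closes a new six-membered ring of C4, C1, C7, C2, C5 and C3. C2 and C4 become the bridgeheads of a bicyclic product, each with four single bonds, one of them to hydrogen. Three bridges join them: the ester link of oxygen and carbonyl carbon, the pair C1 and C7, and the pair C3 and C5. The ester link keeps its bonds as drawn. How high does the calculation put the barrier to this closure?

Energies are electronic, at B3LYP-D3(BJ)/def2-SVP; the barrier is counted from the complex of the two partners; each number in a solvent rests on single points at the gas-phase geometries and is set against the gas phase; 0.5 kcal/mol or less counts as about the same. The calculation finds for this ring closure a barrier of 26.7 kcal/mol in the gas phase. In the conductor-like model acetonitrile lowers the barrier by 1.7 kcal/mol and toluene lowers it by 0.9 kcal/mol. In SMD acetonitrile lowers the barrier by 2.2 kcal/mol and toluene lowers it by 1.5 kcal/mol. For toluene SMD leaves the barrier 0.6 kcal/mol below the conductor-like model's, the larger of the two gaps between the models. By charge is meant the IAO charge. The labelled atoms are the four ring carbons C2, C3, C4 and C5 of the lactone and the two alkyne carbons C1 and C7; at them C4-C1 and C2-C7 form, C3-C5 rises to a double bond, C4-C3 and C5-C2 drop to single bonds, and C1-C7 goes from triple to double. Signs aside, the labelled atoms bear about as much charge at the transition state as at the reactant end of the path. Of every 100 steps computed alike whose labelled atoms bear about as much charge, signs aside, at the transition state, acetonitrile in the conductor-like model lowers the barrier in 46, leaves it about the same in 36 and raises it in 18: this step is one of the 46 with the lower barrier; in SMD acetonitrile lowers this step's barrier.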